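We start from the bonds that form and break, and we put the whole step on the board first: `CC[C:1](c1ccc2c(c1)oc(=O)n2C)=[O:6].[RuH:5]<-1<-2<-3<-4<-5<-6(<-[cH]7[cH]1[c]2(C(C)C)[cH]3[cH]4[c]57C)[N](S(C)(=O)=O)CC[NH2:3]6>>CC[C@H:1](c1ccc2c(c1)oc(=O)n2C)[OH:6].[Ru:5]<-1<-2<-3<-4<-56(<-[c]7([cH]5[cH]4[c]1(C(C)C)[cH]2[cH]73)C)[N](CC[NH:3]6)S(C)(=O)=O`. By the drawing, C1-H5 and O6-H3 form while Ru5-H5 and N3-H3 break. The change drawn is a transfer of two hydrogens, one from ruthenium and one from nitrogen, to a carbonyl group. Arrows in the drawing mark ligand atoms that lend electrons to the metal, and arrows from neighbouring carbons stand for one side-on hold. Both geometries and energies were taken from a neural network potential named OrbMol v2.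

We read the metal side now. At the start Ru5 holds cymene and a mesylated ethylenediamine. Both nitrogens of that diamine are bonded to Ru5; N3 is the amine nitrogen, and the other one bears the sulfonyl group. H5 sits on Ru5 and H3 sits on N3, and Ru5-N3 carries the pair as one unit. The partner is a ketone: C1 holds O6, an ethyl group and a benzoxazolone ring system with a methyl group on its nitrogen. The product is an alcohol, with a stereocentre at C1.

The drawing leaves us some questions. Do the partners stay in contact, or do they travel apart? At the start and at the end the two drawn molecules make up one complex. Which way does the ketone turn toward the metal? In the arrangement computed, the aromatic ring on C1 points away from the ring ligand of Ru5. Do both hydrogens travel in one passage? A stop on the way, at an ion pair in which only the hydride has moved, is not ruled out by this method, and it would mean a second saddle point. This is a single step of the cycle, from a complex taken as already formed.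

We turn to the shape along the path. How far has H5 gone from Ru5 toward C1? C1-H5 comes to 1.24 Å in the transition structure, and at the transition state Ru5-H5 measures 1.93 Å. And H3, on its way from N3 to O6? At the transition state N3-H3 reads 1.17 Å, and O6-H3 measures 1.33 Å at the saddle. At the transition state the hydride lies nearer to carbon than to the metal but still bridges both, and the proton is on the move. What of the frame that carries the two hydrogens? O6-C1 is 1.32 Å in the transition state, and Ru5-N3 is 2.09 Å at the saddle point. How straight are their two paths? The angle Ru5-H5-C1 is 150° at the saddle, and the angle N3-H3-O6 is 165° in the transition structure. Bond lengths at the start and the end are left out, as too few were checked.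

Now we come to the energies. OrbMol v2 was fitted to ωB97M-V/def2-TZVPD; a small network taught at this level on like steps corrected its electronic energies. The electronic energies hold no zero-point energy, and a hydrogen moves in this step. Numbers mean gas-phase electronic energy, counted from the starting minimum. The saddle point demands an activation barrier of 23.6 kcal/mol. The barrier counts from a single conformer and arrangement of the partners, and a lower one is not ruled out. The step ends 6.3 kcal/mol above its start. The alcohol complex then faces an activation barrier of 17.3 kcal/mol for the way back.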